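In `Clc1ccc([c:8]c1N(C([C@@H]([C@@H](C)C(F)(F)F)c1ccc(Cl)cc1)=O)C[CH:4]=[CH2:9])[C@H](C(C)C)CC(O)=O>>OC(=O)C[C@@H](C(C)C)c1ccc(Cl)c2[c:8]1[C@@H:4](CN2C([C@H](c1ccc(Cl)cc1)[C@@H](C)C(F)(F)F)=O)[CH2:9]`, the one bond that has to be made is C4-C8, and no bond has to break outright; C9-C4 turns into a single bond. The step is an attack of an aryl radical on an allyl group that closes a five-membered ring.

Read off the drawing, C8 is the ring carbon with the open valence. It sits between the ring carbon that carries the nitrogen and the ring carbon that carries the side chain with the isopropyl and carboxylic acid groups. C4 is the inner carbon of the allyl group on that nitrogen, and C9 is its terminal methylene. The nitrogen also bears an acyl group, which holds a chlorophenyl and a trifluoromethyl group. A chlorine stands on the ring at the other side of the nitrogen-bearing carbon. In the product, C4 carries C8, the ring methylene next to nitrogen, and C9, which is now the radical carbon.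

How close do C4 and C8 stand at the transition state? How much has the double bond between C9 and C4 stretched there? The optimised transition state has C4-C8 at 2.28 Å at the transition state, alongside C9-C4 measuring 1.35 Å in the transition state. Beside these stand C9-C4 measuring 1.32 Å at the reactant end of the path and C9-C4 measuring 1.48 Å at the path's end. The closed ring has C4-C8 at 1.53 Å at the product end.

Now the energies: gas-phase free energy (Grimme's treatment of low modes, 1 atm and 298 K) is meant, counted from the path's first minimum. Both geometries and energies were computed with OrbMol v2, a neural network potential. How high is the climb to that transition state? The computation gives a barrier that comes to 3.8 kcal/mol. And how far down does the step go? Next comes a reaction energy that comes to -29.7 kcal/mol from one end of the path to the other. The path started from a single initial conformer. The potential stands in for ωB97M-V in def2-TZVPD.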